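In `Br/[CH:8]=[CH:7]/[CH:9]=[CH2:3]` a bromine sits on C8, at one end of the chain C8, C7, C9, C3, and the other end, C3, is a methylene. In `O=C[C:4](F)=[CH2:1]` C4 carries a fluorine and a formyl group, and C1, its partner in the double bond, is a methylene too. The reaction as drawn is `Br/[CH:8]=[CH:7]/[CH:9]=[CH2:3].O=C[C:4](F)=[CH2:1]>>O=C[C@:4]1(F)[C@H:8](Br)[CH:7]=[CH:9][CH2:3][CH2:1]1`. As drawn, from left to right, this step is a Diels-Alder reaction. Two bonds form, C3-C1 and C8-C4, and a six-membered ring closes that bears the bromine on C8 and both the fluorine and the formyl group on C4. C9-C7 rises to a double bond, while C3-C9, C7-C8 and C1-C4 drop to single bonds.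

The forecaster reasoned that the aldehyde on C4 would lower the barrier by pulling electron density from the alkene. It reasoned that the fluorine on C4 and the bromine on C8 would raise the barrier, since both sit on the carbons that join. The bromine should also make C8 less nucleophilic. The forecaster expected a barrier above that of a plain diene with acrolein. The forecaster expected the change of two pi bonds into two sigma bonds to release a great deal of energy. It reasoned that the fluorinated quaternary centre and the bromine beside it would reduce this through eclipsing. The lost conjugation between aldehyde and alkene should cost some stabilisation as well.

How high is the barrier? Energies are given in electronic energy at ωB97M-V/def2-TZVP//B3LYP-D3(BJ)/def2-SVP in the gas phase and a barrier is counted from the separated molecules, unless something else is named. For the step as drawn, the calculation finds a barrier that comes to 17.5 kcal/mol in electronic energy above the separated molecules at ωB97M-V/def2-TZVP//B3LYP-D3(BJ)/def2-SVP in the gas phase. The blind forecast of 18.0 kcal/mol for the barrier in electronic energy above the separated molecules at ωB97M-V/def2-TZVP//B3LYP-D3(BJ)/def2-SVP in the gas phase came out 0.5 kcal/mol too high, which counts as a hit.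

The separated molecules are one starting point. The minimum at the reactant end of the path, the complex of the two partners, is another. That start gives a barrier that comes to 19.1 kcal/mol in electronic energy above the complex of the two partners at ωB97M-V/def2-TZVP//B3LYP-D3(BJ)/def2-SVP in the gas phase. The two zeros can be set side by side at the level of the geometries as well. Counted from the complex of the two partners the barrier in electronic energy at B3LYP-D3(BJ)/def2-SVP in the gas phase is 3.3 kcal/mol higher than counted from the separated molecules. Keep basis-set superposition in mind: with a double-zeta basis, partners that sit close use each other's basis functions, so the complex and the saddle point both come out a few kcal/mol too low relative to the separated molecules.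

The second setting is the level of theory. One set of structures, the saddle point and the minima on both sides as optimised at B3LYP-D3(BJ)/def2-SVP, gives a barrier in electronic energy above the separated molecules in the gas phase of 9.1 kcal/mol at B3LYP-D3(BJ)/def2-SVP, 7.5 kcal/mol at PBE0-D3(BJ)/def2-SVP, 17.4 kcal/mol at ωB97X-D/def2-TZVP and 17.5 kcal/mol at ωB97M-V/def2-TZVP. In electronic energy in the gas phase, the change from B3LYP-D3(BJ)/def2-SVP to PBE0-D3(BJ)/def2-SVP//B3LYP-D3(BJ)/def2-SVP lowers the barrier, counted from the separated molecules, by 1.6 kcal/mol. By contrast, in electronic energy in the gas phase, the change from B3LYP-D3(BJ)/def2-SVP to ωB97X-D/def2-TZVP//B3LYP-D3(BJ)/def2-SVP raises the barrier, counted from the separated molecules, by 8.3 kcal/mol.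

Last comes where the step leads. The path ends with a -43.4 kcal/mol reaction energy in electronic energy between the minima at the two ends of the path at B3LYP-D3(BJ)/def2-SVP in the gas phase. The step also has a -46.6 kcal/mol reaction energy in electronic energy between the minima at the two ends of the path at ωB97M-V/def2-TZVP//B3LYP-D3(BJ)/def2-SVP in the gas phase. The separate molecules show a -48.2 kcal/mol reaction energy in electronic energy between the separate, relaxed molecules of the two sides at ωB97M-V/def2-TZVP//B3LYP-D3(BJ)/def2-SVP in the gas phase. The blind forecast of -32.0 kcal/mol for the reaction energy in electronic energy between the separate, relaxed molecules of the two sides at ωB97M-V/def2-TZVP//B3LYP-D3(BJ)/def2-SVP in the gas phase came out 16.2 kcal/mol too high.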